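The forecaster saw the structures and the bonds that change, and it saw no number of the calculation. The reaction as drawn is `Nc1nc[n:9]c2n([C@H]3[C@H](O)[C@@H]([C@](CO)(C)C3=C)O)cc(c12)Cl.C[CH2:4][Br:5]>>C[C@]1([C@H]([C@H]([C@H](n2cc(c3c2[n+:9](cnc3N)[CH2:4]C)Cl)C1=C)O)O)CO.[Br-:5]`. The change drawn is a displacement of halide from an alkyl halide by the ring nitrogen of a pyridine-type heteroarene. The substrate is a fused bicyclic heteroarene. N9 lies in its six-membered ring, and the five-membered carbocycle, which carries two hydroxyl groups, is attached through the nitrogen of the other ring. N9-C4 forms and C4-Br5 breaks, so the product bears an ethyl group on N9, with a positive formal charge there, beside the bromide anion.

The forecaster reasoned that N9 would use its in-plane lone pair to attack C4 from the back. It argued that two neutral partners would become a charge-separated pair. That separation should raise the barrier and make the transition state late. The forecaster thought that C4-Br5 would need extensive cleavage for the developing charges to gain enough attraction. N9 was thought to be fairly nucleophilic, with donation from the pyrrole nitrogen and the amino group. The carbocyclic substituent on the pyrrole nitrogen should hinder the approach to N9. The methyl group on C4 should add a further cost. The hydroxyl groups might reach the departing bromide, but the forecaster expected only a partial gain from that contact. The forecaster concluded that the transition state should be product-like, with C4-Br5 stretched beyond its normal length and N9-C4 fairly short.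

The scale is gas-phase free energy (low modes after Grimme, at 298 K and 1 atm), from the partners' complex, unless said otherwise. A neural network potential named OrbMol v2 produced both energies and geometries. For this step the calculation finds a barrier that comes to 32.5 kcal/mol. The blind forecast of 29.0 kcal/mol for the barrier turned out 3.5 kcal/mol too low. The barrier rests on a single initial conformer.

GFN2-xTB provided the Wiberg bond orders and the charges. The saddle point shows N9-C4-Br5 at 159° in the transition structure. The two changing bonds appear there with an N9-C4 bond order of 0.34 in the transition structure and a C4-Br5 bond order of 0.49. Between the partners, the substrate has given up charge at the transition state, and the bromoethane has taken up charge at the saddle point.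

On the side of the attacking nitrogen, the product has an N9-C4 separation of 1.49 Å at the product end of the path, and the saddle point has N9-C4 of length 2.03 Å in the transition state. The guess of 2.05 Å for N9-C4 was 0.02 Å too long. On the side of the leaving bromide, the reactants have C4-Br5 of length 1.96 Å at the start of the path, and the saddle point has C4-Br5 at 2.58 Å in the transition state. The forecast of 2.58 Å for C4-Br5 came out right to the printed digit. The potential imitates ωB97M-V/def2-TZVPD.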